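`C[Si](C)(C)O[CH2:2][CH2:8][O:9][CH:6]=[O:1]>>C[Si](C)(C)O[CH:2]=[CH2:8].[O:9]=[CH:6][OH:1]`

`COC(=O)c1ccc([CH2:2][CH2:8][O:9][CH:6]=[O:1])cc1>>COC(=O)c1ccc([CH:2]=[CH2:8])cc1.[O:9]=[CH:6][OH:1]`

Taken from left to right as drawn, the one reaction is an ester pyrolysis (syn elimination of an acid from a carboxylic or carbonic ester) and so is the other.

The single change between the two structures is the group on C2: a trimethylsiloxy group in the trimethylsiloxy member, a 4-(methoxycarbonyl)phenyl group in the 4-(methoxycarbonyl)phenyl member. Left-hand side of each reaction: one molecule, a formate ester. C2 carries the group and H2 and is singly bonded to C8; C8 is bonded to O9; O9 is bonded to C6, and C6 is double-bonded to O1. Right-hand side of each: two molecules, an alkene with the group on C2, and formic acid.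

The bond changes are the same in both members. H2-O1 forms. H2-C2 breaks. C8-O9 breaks. C2-C8 rises to a double bond. O9-C6 rises to a double bond. C6-O1 drops to a single bond.

Now the group itself. In the trimethylsiloxy member, an oxygen is bonded directly to C2, and the silicon on that oxygen carries three methyl groups. In the 4-(methoxycarbonyl)phenyl member, a carbon of a benzene ring is bonded directly to C2, and the methoxycarbonyl group stands on the opposite ring carbon. So in both members the group sits on an atom whose bonds change. On the left, that atom, C2, also holds H2; on the right, it is the alkene carbon double-bonded to C8.

Lower means further towards the negative; at 1.0 kcal/mol or less apart, two reaction energies are too close to call; the same structures, those optimised at B3LYP-D3(BJ)/def2-SVP, are used at both levels; right-hand side less left-hand side, taken between the separate, relaxed molecules of the two sides: that is either member's reaction energy; the four reaction energies are electronic energies, computed for the gas phase.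

The reaction energies at M06-2X/def2-TZVP are 14.4 kcal/mol (the trimethylsiloxy member) and 16.3 kcal/mol (the 4-(methoxycarbonyl)phenyl member); the difference comes to 1.9 kcal/mol, and the lower value belongs to the trimethylsiloxy member.

For the reaction energy at ωB97M-V/def2-TZVP the calculation returns 13.8 kcal/mol for the trimethylsiloxy member and 16.2 kcal/mol for the 4-(methoxycarbonyl)phenyl member, so that the trimethylsiloxy member lies 2.4 kcal/mol lower.

On paper, the 4-(methoxycarbonyl)phenyl member's reaction forwards and the trimethylsiloxy member's backwards add up to an exchange, whose energy is the 4-(methoxycarbonyl)phenyl member's reaction energy less the trimethylsiloxy member's.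

As the level changes, the trimethylsiloxy member's reaction energy shifts by -0.6 kcal/mol, the 4-(methoxycarbonyl)phenyl member's by -0.1 kcal/mol; the difference reads +1.9 kcal/mol at M06-2X/def2-TZVP and +2.4 kcal/mol at ωB97M-V/def2-TZVP and so changes by 0.5 kcal/mol.

Within the class (153 counted pairs from 163 reactions), this change of level shifts a reaction energy by 0.3 kcal/mol and the difference within a pair by 0.2 kcal/mol, median sizes; in eight pairs out of ten the difference changes by at most 0.6 kcal/mol; a lower member is named at M06-2X/def2-TZVP in 79 pairs; at ωB97M-V/def2-TZVP that member stays lower in 71, gives way in none, and the call is too close in 8; this pair was itself counted.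

If a further pair from the class is to be judged, take the difference at ωB97M-V/def2-TZVP to be its value at M06-2X/def2-TZVP: within 0.6 kcal/mol of that value eight times out of ten; in 71 of the 79 ranked pairs the lower member stays the same; for a single reaction energy the median shift is 0.3 kcal/mol, above the difference's 0.2 kcal/mol yet under two times that; whether either level is right in itself, these counts do not say.

Carried over unchanged, this pair's difference would be off by 0.5 kcal/mol, within the 0.6 kcal/mol allowed; and the trimethylsiloxy member keeps the lower reaction energy from M06-2X/def2-TZVP to ωB97M-V/def2-TZVP.

How often such an estimate holds was counted on some computed cases of the class; for further cases it may hold less often.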